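Begin with what the forecaster could see: the two structures, the bond that changes, the level, the medium and the question asked. It could see no calculated number of any kind. The structures are these: `[NH3:2].CC([Si](C)(C)C)=[C:3]=[O:8]>>C/C([Si](C)(C)C)=[C:3](\[NH3+:2])[O-:8]`.

The step drawn here, read from left to right, is a binding step of an addition of a nitrogen nucleophile to a heterocumulene (the nitrogen binds to the middle carbon and the zwitterion forms).

Partner A is `[NH3:2]`, which bears N2, and partner B is `CC(=[C:3]=[O:8])[Si](C)(C)C`, which bears C3 and O8. What can anyone read off the drawing? N2 carries three hydrogens on the left and three on the right. C3 stands between O8 and a carbon that bears a methyl group and a trimethylsilyl group. One bond forms, N2-C3, and none breaks. C3-O8 drops to a single bond as drawn, and C3 keeps its double bond to the neighbouring carbon. On the right, N2 bears a formal positive charge and O8 a formal negative charge. What the drawing leaves open is what has to be known: how high the barrier stands, how long N2-C3 is at the transition state, and how far the step has come there.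

The forecaster reasoned that C3 should be strongly electrophilic because its bonds are polarised toward O8. The forecaster expected attack there to be easy in itself. The forecaster argued that the methyl and trimethylsilyl groups would make C3 less reactive. The barrier would then stand above that of a parent without these groups. The forecaster judged that the medium would stabilise the separated charges only moderately, so that the step would come out close to level or slightly uphill. The forecaster concluded that the transition state should therefore be late and that N2-C3 should already be short there. The forecaster guessed a figure for the barrier and another for that bond.

Now the calculation, one question at a time. Which way does charge have to travel, and what do the orbitals of the separate partners say about it? The calculation places the HOMO of partner A at -7.5 eV at B3LYP-D3(BJ)/ma-def2-SVP (with p functions on hydrogen) and the LUMO of partner B at -1.0 eV at B3LYP-D3(BJ)/ma-def2-SVP (with p functions on hydrogen). The opposite pairing has the HOMO of partner B at -6.3 eV at B3LYP-D3(BJ)/ma-def2-SVP (with p functions on hydrogen) and the LUMO of partner A at 0.6 eV at B3LYP-D3(BJ)/ma-def2-SVP (with p functions on hydrogen). The gap from the HOMO of partner A to the LUMO of partner B at B3LYP-D3(BJ)/ma-def2-SVP (with p functions on hydrogen), 6.6 eV, is smaller than the gap from the HOMO of partner B to the LUMO of partner A at B3LYP-D3(BJ)/ma-def2-SVP (with p functions on hydrogen), 6.9 eV.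

Next comes the height of the barrier, and an energy means nothing until its terms are stated. Here the level is ωB97M-V/def2-TZVP//B3LYP-D3(BJ)/ma-def2-SVP (with p functions on hydrogen) in a conductor-like polarizable continuum model of tetrahydrofuran and the energies are given in electronic energy, unless something else is named; a barrier is counted from the complex of the two partners; the geometries were optimised in that medium too. Is there a genuine saddle point on the path to measure from? The optimised structure has a single imaginary frequency of 189i cm-1. For the height of that saddle point the calculation yields a barrier in electronic energy above the complex of the two partners at ωB97M-V/def2-TZVP//B3LYP-D3(BJ)/ma-def2-SVP (with p functions on hydrogen) in a conductor-like polarizable continuum model of tetrahydrofuran that comes to 8.1 kcal/mol. The blind forecast of 13.0 kcal/mol for the barrier in electronic energy above the complex of the two partners at ωB97M-V/def2-TZVP//B3LYP-D3(BJ)/ma-def2-SVP (with p functions on hydrogen) in a conductor-like polarizable continuum model of tetrahydrofuran lies 4.9 kcal/mol over the calculated value.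

What about the step from one end to the other? Its balance comes to a 5.3 kcal/mol reaction energy in electronic energy between the minima at the two ends of the path at ωB97M-V/def2-TZVP//B3LYP-D3(BJ)/ma-def2-SVP (with p functions on hydrogen) in a conductor-like polarizable continuum model of tetrahydrofuran.

The new bond is the next thing to pin down. The computed geometry has N2-C3 at 2.08 Å at the transition state. The forecast of 1.80 Å for N2-C3 is 0.28 Å shorter than the calculated value. For a reference point within the same path there is N2-C3 at 1.60 Å at the product end of the path.

A distance alone leaves open how much bonding exists at that distance. A second measure is needed for that question, and here by bond order is meant the Wiberg bond order in the IAO basis, by charge the IAO charge, at B3LYP-D3(BJ)/ma-def2-SVP (with p functions on hydrogen). Two bonds deserve watching, the new one and the one to oxygen. The calculation reports N2-C3 with a bond order of 0.33 at the transition state and C3-O8 with a bond order of 1.75. How far is that along the way? N2-C3 stands at 44% of its change in bond order.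

How much charge has crossed between the partners by then? In the computed structure, partner A has given up 0.27 e of charge at the transition state, and partner B has taken up 0.27 e of charge at the transition state. Where does that charge show up on the two atoms of the new bond? The path starts with N2 with a charge of -0.77 e at the reactant end of the path and C3 with a charge of 0.41 e. Then come N2 with a charge of -0.58 e at the transition state and C3 with a charge of 0.38 e.

One question remains: where on the path does the saddle point lie? The blind forecast that the transition state would be late does not hold: this is a central transition state.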